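In the azide `CS(=O)(=O)[N:2]=[N+:1]=[N-:9]`, N2 is bonded to the sulfur of a methylsulfonyl group, N1 stands between N2 and N9, and N9 is the terminal nitrogen of the chain. As drawn, N1 carries a formal positive charge and N9 a formal negative charge. In the alkyne `[CH:7]#[C:5]C(F)(F)F`, C5 carries a trifluoromethyl group and C7 carries a hydrogen. The reaction as drawn is `CS(=O)(=O)[N:2]=[N+:1]=[N-:9].FC(F)(F)[C:5]#[CH:7]>>CS(=O)(=O)[n:2]1[n:1][n:9][c:5](C(F)(F)F)[cH:7]1`. N2-C7 forms between the nitrogen that bears the sulfonyl group and the carbon that bears the hydrogen. N9-C5 forms between the terminal nitrogen and the carbon that bears the trifluoromethyl group. The product holds a five-membered ring of three nitrogen atoms and two carbon atoms, and it is drawn with no formal charges. The methylsulfonyl group stays on N2, the trifluoromethyl group stays on C5, and C7 keeps its hydrogen. The step drawn here, read from left to right, is a 1,3-dipolar cycloaddition of an azide to an alkyne.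

One saddle point can carry several correct barrier numbers, each tied to the convention behind it. How high is the barrier of this step? How far does that number move from one level of theory to another? And where does the step lead?

A number needs its convention stated, and here it runs as follows: unless something else is named, barriers are counted from the separated molecules and given in electronic energy, in the gas phase, at ωB97M-V/def2-TZVP//B3LYP-D3(BJ)/def2-SVP. On that basis, the calculation assigns this step an 18.1 kcal/mol barrier in electronic energy above the separated molecules at ωB97M-V/def2-TZVP//B3LYP-D3(BJ)/def2-SVP in the gas phase.

The next matter is the level of theory alone, and the structures stay untouched for it. Side by side, with the saddle point and the minima on both sides kept as optimised at B3LYP-D3(BJ)/def2-SVP, the barrier in electronic energy above the separated molecules in the gas phase comes to 12.4 kcal/mol at B3LYP-D3(BJ)/def2-SVP, 11.5 kcal/mol at B3LYP-D3(BJ)/6-31G(d), 12.2 kcal/mol at PBE0-D3(BJ)/def2-SVP, 16.4 kcal/mol at ωB97X-D/def2-SVP and 18.1 kcal/mol at ωB97M-V/def2-TZVP. Each of these values can also be set against the level that produced the geometries. One comparison concerns the basis set: in electronic energy in the gas phase, the change from B3LYP-D3(BJ)/def2-SVP to B3LYP-D3(BJ)/6-31G(d)//B3LYP-D3(BJ)/def2-SVP moves the barrier, counted from the separated molecules, by 0.9 kcal/mol: the two values count as about the same. Another concerns the functional, where in electronic energy in the gas phase, the change from B3LYP-D3(BJ)/def2-SVP to PBE0-D3(BJ)/def2-SVP//B3LYP-D3(BJ)/def2-SVP moves the barrier, counted from the separated molecules, by 0.2 kcal/mol: the two values count as about the same. A third comparison stands beside these two: in electronic energy in the gas phase, the change from B3LYP-D3(BJ)/def2-SVP to ωB97X-D/def2-SVP//B3LYP-D3(BJ)/def2-SVP raises the barrier, counted from the separated molecules, by 4.0 kcal/mol.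

The last question concerns the ring at the end of the path. The step has a reaction energy that comes to -64.1 kcal/mol in electronic energy between the minima at the two ends of the path at B3LYP-D3(BJ)/def2-SVP in the gas phase. The path has a reaction energy that comes to -65.1 kcal/mol in electronic energy between the minima at the two ends of the path at ωB97M-V/def2-TZVP//B3LYP-D3(BJ)/def2-SVP in the gas phase.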